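`CC(C)([CH:4]=[O:8])[CH:1](N)[OH:2]`

Student: In this molecule two hydrogens have to move across; how does that play out along the path?

Start with the list of bonds. C4-H1 forms and O8-H2 forms; C1-H1 breaks and O2-H2 breaks. Beside these four, C1-O2 rises to a double bond and C4-O8 drops to a single bond. The reactant is `CC(C)([CH:4]=[O:8])[CH:1](N)[OH:2]` and the product is `CC(C)([CH2:4][OH:8])[C:1](N)=[O:2]`. Read the drawing slowly. C1 carries an amino group, the hydrogen H1 and the hydroxyl oxygen O2, which holds H2. C4 is the aldehyde carbon, doubly bonded to O8. Between C1 and C4 stands one carbon with two methyl groups. H1 goes from carbon to carbon, and H2 goes from oxygen to oxygen. At the transition state the reacting atoms form a ring of six atoms.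

That leaves three questions. Where on the path does the transition state lie? Do the four bonds to hydrogen change as one set, or one pair and then the other? And how high is the barrier?

Two conventions come before any value. On the bonds, by bond order is meant the Wiberg bond order in the IAO basis. On the energies, barriers are counted from the minimum at the reactant end of the path; unless something else is named they are given in electronic energy, in the gas phase, at B3LYP-D3(BJ)/def2-SVP.

Now walk from the reactant end. At the opening point, look at each hydrogen in turn and compare its distance to the old partner with its distance to the new one: 22% into the stretch of the path in which the bonds change, the electronic energy at B3LYP-D3(BJ)/def2-SVP in the gas phase stands at 34.4 kcal/mol above the minimum at the reactant end of the path; C4-H1 is 1.75 Å long (bond order 0.15), O8-H2 is 1.65 Å long (0.12), C1-H1 is 1.31 Å long (0.69), O2-H2 is 0.99 Å long (0.74).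

Next comes the top of the profile. As for its place, the transition state comes at 42% of the stretch of the path in which the bonds change. The profile shows a barrier in electronic energy above the minimum at the reactant end of the path at B3LYP-D3(BJ)/def2-SVP in the gas phase that comes to 43.4 kcal/mol. A single-point energy on the same geometries yields a barrier in electronic energy above the minimum at the reactant end of the path at ωB97M-V/def2-TZVP//B3LYP-D3(BJ)/def2-SVP in the gas phase that comes to 48.7 kcal/mol.

What do the two hydrogens look like at that summit? For the carbon-bound one against the oxygen-bound one, at the transition state, O2-H2 is less advanced than C1-H1. How far has the whole set of changes come there? In the calculation, judged by how far the bond changes have come, the transition state is early.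

Now the sequence over the whole stretch. For the two breaking bonds, along the path O2-H2 lags behind C1-H1. For the two forming bonds, along the path O8-H2 lags behind C4-H1. The two bonds of H2 have their own relation: along the path O8-H2 and O2-H2 change together.

Does that sequence split the path into parts? By the computed profile, the path runs in one stage.

Finally, go to the product end and look at the same four distances once again, asking which partner each hydrogen now belongs to: 96% into the stretch of the path in which the bonds change, the electronic energy at B3LYP-D3(BJ)/def2-SVP in the gas phase stands at 4.9 kcal/mol below the minimum at the reactant end of the path; C4-H1 is 1.12 Å long (bond order 0.91), O8-H2 is 0.99 Å long (0.72), C1-H1 is 2.14 Å long (0.01), O2-H2 is 1.56 Å long (0.15).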